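Reading the scheme `N#Cc1ccc([N:4]=[N+:2]=[N-:8])cc1.CO[CH:5]=[CH2:1]>>CO[C@@H:5]1[N:8]=[N:2][N:4](c2ccc(C#N)cc2)[CH2:1]1` from the reacting atoms outward, I find the oxygen of a methoxy group sitting directly on C5, which carries one hydrogen, while its neighbour C1 is a plain methylene end of the carbon-carbon double bond. That molecule is methyl vinyl ether. Its partner is an aryl azide, a benzene ring with a cyano group para to the azide group. The azide's three nitrogens run in a chain from N4 through N2 to N8. N4 is bonded straight to the ring, N2 carries a positive formal charge, and N8, at the free end of the chain, carries a negative one. The nitrogen chain now lies across the double bond, with its two ends reaching for the two carbons. N4-C1 forms at one end, N8-C5 forms at the other, and in the same step N4-N2 and C1-C5 each drop to a single bond. What is new in the product is a ring of five atoms, closed through N4, N2, N8, C5 and C1. N4 now bears the aryl group, C1 and N2, C5 is a stereocentre bearing the methoxy group, a hydrogen, N8 and C1, and the formal charges on N2 and N8 are gone.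

We have computed 33 reactions of this reaction's class ourselves and counted them into a card (the numbers of one class's reactions, counted together); as drawn, each of them is a 1,3-dipolar cycloaddition of an azide to an alkene; they all pair an azide with a monosubstituted alkene; the card takes, of each reaction, the path that bonds the substituted carbon of the alkene to the terminal nitrogen of the azide. All energies here are electronic, at ωB97M-V/def2-TZVP//B3LYP-D3(BJ)/def2-SVP in the gas phase, and a barrier is measured from the separated molecules. Eight of ten barriers of the card lie between 16.0 kcal/mol and 23.8 kcal/mol; the median is 18.4 kcal/mol. Estimating each member by the median of all the others gives a mean absolute error of 2.7 kcal/mol, and 45% of the members come out within two kcal/mol. Left out in its turn, this reaction is given 18.4 kcal/mol. 23.3 kcal/mol is the barrier from this reaction's own calculation. This barrier lies inside the span in which eight of ten of the card's barriers lie. The estimate is 4.9 kcal/mol too low; this miss is larger than the card's mean error, 2.7 kcal/mol. At the saddle point, eight of ten of the card's reactions show N4-C1 at 2.03 Å to 2.17 Å; estimate 2.11 Å, calculation 2.13 Å; eight of ten of the card's reactions show N8-C5 at 2.13 Å to 2.25 Å; estimate 2.20 Å, calculation 2.16 Å. In the calculation the two forming bonds are equally long to within 0.03 Å; the estimate makes N8-C5 the longer.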